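How do the bonds change in `[CH:2]#[N+:7][S-:4].C[C:5](C)=[CH:9]c1cccnc1>>C[C:5]1(C)[S:4][N:7]=[CH:2][C@@H:9]1c1cccnc1`, and how high is the barrier of that step?

Start with the bonds. Two bonds have to be made, C2-C9 and S4-C5, and neither exists in the starting structures. Nothing has to be broken outright, because two multiple bonds lose order and the atoms stay joined. C2-N7 is drawn as a triple bond in `C#[N+][S-]` and as a double bond in `C[C:5]1(C)[S:4][N:7]=[CH:2][C@@H:9]1c1cccnc1`. C9-C5 drops to a single bond.

Now take each molecule in turn. `[CH:2]#[N+:7][S-:4]` is a chain of three heavy atoms: C2 carries one hydrogen, N7 stands in the middle with a formal positive charge, and S4 stands at the other end with a formal negative charge. The two ends of that chain, C2 and S4, are the atoms that take up the new bonds. `C[C:5](C)=[CH:9]c1cccnc1` has its double bond between C5 and C9. C5 carries two methyl groups, and C9 carries one hydrogen and a six-membered ring of five carbons and one nitrogen, joined at a ring carbon meta to the ring nitrogen. None of the bonds inside that six-membered ring changes.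

Which end goes to which carbon? The drawn product answers that: C2 is bonded to C9, the carbon with the six-membered ring, and S4 is bonded to C5, the carbon with the two methyl groups. Reading round `C[C:5]1(C)[S:4][N:7]=[CH:2][C@@H:9]1c1cccnc1` gives S4, N7, C2, C9, C5 and back to S4, a five-membered ring. The nitrogen-sulfur bond is single on both sides of the arrow, and the formal charges of the chain are gone in the product. C9 is now a stereocentre, drawn as one enantiomer. C2-C9 and S4-C5 form in the same step, with one saddle point between the complex of the two molecules and the ring product.

How high is that saddle point?

Each number in a solvent rests on single points at the gas-phase geometries, in electronic energy at B3LYP-D3(BJ)/def2-SVP, and is set against the gas phase; the barrier is counted from the complex of the two partners; up to 0.5 kcal/mol counts as about the same.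

For this cycloaddition the calculation finds a barrier of 13.8 kcal/mol in the gas phase.

Acetonitrile leaves the barrier unchanged to the tenth of a kcal/mol in the conductor-like model and raises it by 0.4 kcal/mol in SMD: both count as about the same as in the gas phase.

Toluene raises the barrier by 0.1 kcal/mol in the conductor-like model and raises it by 0.7 kcal/mol in SMD: the first counts as about the same as in the gas phase.

Between the two solvents in the conductor-like model the barrier differs by 0.1 kcal/mol, which counts as about the same.

By charge is meant the IAO charge.

The labelled atoms as drawn are C2, N7 and S4 of the three-atom chain and C5 and C9 of the carbon-carbon double bond; at them C2-C9 and S4-C5 form, C2-N7 goes from a triple to a double bond, and C9-C5 drops to a single bond.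

Signs aside, the labelled atoms bear about as much charge at the transition state as at the reactant end of the path.

Take 100 steps computed alike whose labelled atoms bear about as much charge, signs aside, at the transition state: acetonitrile in the conductor-like model lowers the barrier in 48 of them, leaves it about the same in 35 and raises it in 17; this step is among the 35 with about the same barrier; in SMD acetonitrile leaves this step's barrier about the same.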